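On the left of `CC(=O)[N-:5]/[N+:3](C)=[N:6]/C.C/[CH:2]=[CH:9]/OC(F)(F)F>>CC(=O)[N:5]1[N:3](C)[N:6](C)[C@@H:9](OC(F)(F)F)[C@@H:2]1C`, an acetyl group sits on N5, which carries the formal negative charge. N3, the middle atom with the formal positive charge, bears a methyl group, and N6 bears another. On the alkene, C2 carries a methyl group and C9 a trifluoromethoxy group.

The step drawn here, read from left to right, is a 1,3-dipolar cycloaddition of an azimine to an alkene.

Which bonds change in the drawing? Two bonds form: N6-C9 and N5-C2. N6-N3 drops to a single bond, and C9-C2 drops to a single bond as well. N5, N3, N6, C9 and C2 make up the five-membered ring of the product, with each of the substituents still on its atom.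

Where do the structures come from? The saddle point, of endo shape, and the minima on both sides were optimised at B3LYP-D3(BJ)/def2-SVP in gas phase. Every other level here is a single point on those geometries. That leaves three open matters. How high is the barrier at the geometry's own level? What do the single points give for the same saddle point? And how large is each difference?

Begin with the barrier. The level is B3LYP-D3(BJ)/def2-SVP in the gas phase and the energies are given in electronic energy, unless something else is named; a barrier is counted from the separated molecules. The step faces a barrier of 8.7 kcal/mol in electronic energy above the separated molecules at B3LYP-D3(BJ)/def2-SVP in the gas phase. The single point with the other functional yields a barrier of 19.9 kcal/mol in electronic energy above the separated molecules at B3LYP/def2-SVP//B3LYP-D3(BJ)/def2-SVP in the gas phase. The single point with the other basis set yields a barrier of 15.9 kcal/mol in electronic energy above the separated molecules at B3LYP-D3(BJ)/def2-TZVP//B3LYP-D3(BJ)/def2-SVP in the gas phase.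

What about the two ends of the step? Going from the two molecules to the ring, the calculation arrives at a reaction energy of -46.3 kcal/mol in electronic energy between the separate, relaxed molecules of the two sides at B3LYP-D3(BJ)/def2-SVP in the gas phase. The single point with the other functional has a reaction energy of -35.7 kcal/mol in electronic energy between the separate, relaxed molecules of the two sides at B3LYP/def2-SVP//B3LYP-D3(BJ)/def2-SVP in the gas phase. The one with the other basis set has a reaction energy of -35.8 kcal/mol in electronic energy between the separate, relaxed molecules of the two sides at B3LYP-D3(BJ)/def2-TZVP//B3LYP-D3(BJ)/def2-SVP in the gas phase.

That leaves the differences in the barrier, taken in the same order of levels. For the change of functional, set against B3LYP-D3(BJ)/def2-SVP, B3LYP/def2-SVP//B3LYP-D3(BJ)/def2-SVP raises the barrier, counted from the separated molecules, by 11.2 kcal/mol, both in electronic energy in the gas phase. For the change of basis set, set against B3LYP-D3(BJ)/def2-SVP, B3LYP-D3(BJ)/def2-TZVP//B3LYP-D3(BJ)/def2-SVP raises the barrier, counted from the separated molecules, by 7.2 kcal/mol, both in electronic energy in the gas phase. Endo and exo go by the alkene's methyl group here, and not by its ether group. Outside that comparison, ωB97M-V/def2-TZVP, which benchmarks usually find more accurate, gives this step a barrier of 16.9 kcal/mol and a reaction energy of -47.8 kcal/mol on the same geometries.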